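`[H]/[N:6]=[CH:1]/N.C[C:9]1([NH2:8])C[CH2:4]1`

What does this step do to its atoms, and how high is its barrier?

Start with the ring of six reacting atoms at the saddle point, running C1, N6, H8, N8, C9, C4 and back to C1, in this reaction: `[H]/[N:6]=[CH:1]/N.C[C:9]1([NH2:8])C[CH2:4]1>>[H]/[N:8]=[C:9](\C)C[CH2:4][CH:1](N)[NH2:6]`. A carbon-carbon bond forms, a hydrogen-nitrogen bond forms, a carbon-carbon bond breaks, a hydrogen-nitrogen bond breaks, a carbon-nitrogen single bond becomes a double bond and a carbon-nitrogen double bond becomes a single bond: this pattern the step shares with the other members of its class, steps that start from two molecules, all from a public data set, all recomputed at one level. Membership goes by the changing bonds and by which of them share an atom, not by what else the molecules bear; the largest member has 10 non-hydrogen atoms.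

One molecule, `[H]/[N:6]=[CH:1]/N`, is formamidine: C1 carries one hydrogen and an amino group and is double-bonded to N6, which bears one hydrogen. The other, `C[C:9]1([NH2:8])C[CH2:4]1`, is a cyclopropane, a ring of three carbons. Its C9 carries a methyl group and the amino nitrogen N8, which bears H8 and a second hydrogen. C4 is a methylene carbon of that ring, and the third ring carbon, also a methylene, is bonded to both C9 and C4.

N8-H8 breaks and N6-H8 forms, placing H8 on N6. The three-membered ring opens where C4-C9 breaks, and C1-C4 forms, the new carbon-carbon bond that joins the two molecules. C9-N8 rises to a double bond, and C1-N6 drops to a single bond. The product is an open chain: N8 is left with one hydrogen, and C1 bears two amino groups, one of them N6.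

One level throughout, B3LYP-D3(BJ)/def2-SVP, gas phase, geometries and harmonic frequencies included; in this class two molecules meet at the saddle point; each barrier is taken from the separated molecules. Vibrations keep half a quantum each even at absolute zero: the zero-point energy; its change on the way to the saddle point goes into the barrier. In electronic energy the barrier is 40.3 kcal/mol, with zero-point energy 38.4 kcal/mol: this step's correction comes to -1.9 kcal/mol. In the 91 steps counted for this class the median correction is -1.6 kcal/mol, four in five from -3.0 kcal/mol to -0.1 kcal/mol; this step's correction lies inside that range. Taking 1.6 kcal/mol off the electronic barrier of each of these steps gave the one with zero-point energy to within 1.5 kcal/mol in at least four cases in five: the margin to keep. Here: 38.7 kcal/mol with the median correction, 38.4 kcal/mol by the calculation: 0.3 kcal/mol apart, inside the margin. With the geometries unchanged, a better level, ωB97M-V/def2-TZVP, gives this step an electronic barrier of 51.0 kcal/mol.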